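The reactant `CC(=O)CC=O` carries two carbonyl groups separated by one methylene carbon. With labels it is `O=[C:4]([CH3:7])[CH2:3][CH:1]=[O:2]`. C4 is the ketone carbon; it bears the methyl carbon C7 on one side and the methylene carbon C3 on the other. C3 is joined to the aldehyde carbon C1, whose oxygen is O2. H7 is one of the three hydrogens on C7. The products are `[CH2:7]=[C:4]=O` and `[CH2:3]=[CH:1][OH:2]`, so the carbon chain must part between the ketone carbon and the methylene carbon, and one hydrogen must change its partner. As drawn, O2-H7 forms, C7-H7 breaks and C4-C3 breaks. C7-C4 rises to a double bond, C3-C1 rises to a double bond, and C1-O2 drops to a single bond. The reacting atoms C7, H7, O2, C1, C3 and C4 close a ring of six atoms at the transition state.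

What would one expect from these structures alone? The forecaster reasoned that the two products should be much less stable than the saturated dicarbonyl compound, so that the step should run uphill. It reasoned that the transition state should therefore lie late and resemble the products. The forecaster thought that a methyl carbon-hydrogen bond would be strong and, mistakenly, not acidic (this methyl is next to the ketone carbonyl, which makes it weakly acidic), and that the aldehyde oxygen would be a mediocre taker of hydrogen, so a high barrier was expected. On the hydrogen itself, the forecaster expected C7-H7 to lengthen first and O2-H7 to form slightly later. The forecaster pictured the cleavage of the carbon skeleton as coming after the hydrogen shift, so that the path would show two stages through one saddle point.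

Following the path needs two conventions. For the energies, energies are given in electronic energy at B3LYP-D3(BJ)/def2-SVP in the gas phase, unless something else is named, and a barrier is counted from the minimum at the reactant end of the path. For the bonds, the charges are IAO charges and the bond orders are of Wiberg's kind, in the IAO basis.

The place to look is the top of the climb, where the hydrogen stands between its two partners and the central carbon-carbon bond is stretched. The calculation finds that at 49% of the stretch of the path in which the bonds change the electronic energy at B3LYP-D3(BJ)/def2-SVP in the gas phase is 51.0 kcal/mol above the minimum at the reactant end of the path, with O2-H7 at 1.12 Å (bond order 0.54), C7-H7 at 1.58 Å (0.31), C4-C3 at 2.01 Å (0.45). As for the saddle point itself, the transition state comes at 51% of the stretch of the path in which the bonds change. On its character, the blind forecast that the transition state would be late holds: judged by how far the bond changes have come, the transition state is late.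

How do the two bonds to hydrogen compare there? The calculation finds that at the transition state, C7-H7 and O2-H7 are about equally far along. On the sequence along the whole path, the blind forecast that C7-H7 would change before O2-H7 along the path does not hold: along the path C7-H7 and O2-H7 change together. On the profile, the forecast that the path would run in two stages does not hold: along the path the bonds change in one stage.

Beyond the saddle point the thing to watch is the separation of the two fragments and the state of the new bond to oxygen. The calculation finds that at 74% of the stretch of the path in which the bonds change the electronic energy at B3LYP-D3(BJ)/def2-SVP in the gas phase is 47.4 kcal/mol above the minimum at the reactant end of the path, with O2-H7 at 1.00 Å (bond order 0.72), C7-H7 at 1.85 Å (0.12), C4-C3 at 2.24 Å (0.20).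

There remains the height of the climb. The calculation gives a barrier of 51.1 kcal/mol in electronic energy above the minimum at the reactant end of the path at B3LYP-D3(BJ)/def2-SVP in the gas phase. Single-point energies on the same geometries give a barrier of 55.7 kcal/mol in electronic energy above the minimum at the reactant end of the path at ωB97M-V/def2-TZVP//B3LYP-D3(BJ)/def2-SVP in the gas phase. Set against the path's own value, the blind forecast of 47.0 kcal/mol for the barrier in electronic energy above the minimum at the reactant end of the path at B3LYP-D3(BJ)/def2-SVP in the gas phase came out 4.1 kcal/mol too low.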